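`C=C[N:3]=[N+:8]=[N-:2].CCC(=O)/[CH:7]=[CH:9]\C`

Both reactions start from the same azide, `C=CN=[N+]=[N-]`, and from an alkene that bears a methyl group on C9. The propanoyl member runs as `C=C[N:3]=[N+:8]=[N-:2].CCC(=O)/[CH:7]=[CH:9]\C>>C=C[N:3]1[N:8]=[N:2][C@H:7](C(=O)CC)[C@@H:9]1C`, and the trifluoromethoxy member has the alkene `C/[CH:9]=[CH:7]\OC(F)(F)F` and the product `C=C[N:3]1[N:8]=[N:2][C@@H:7](OC(F)(F)F)[C@H:9]1C`. In each, two bonds form, N3-C9 and N2-C7, and a ring of five atoms closes. Read around the drawn product, this ring runs N3, N8, N2, C7, C9, and the methyl group stays on C9.

The one change is the group on C7: a propanoyl group in one member, a trifluoromethoxy group in the other. It stands directly on an atom that gains a bond, and C9, the partner of C7 in the alkene, is the next atom along. What does this change do to the barrier? Does it reach both new bonds, or only N2-C7? Does anything differ at C9, one bond away from the group?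

Unless the sentence names something else, read every energy as electronic energy at ωB97M-V/def2-TZVP on geometries from B3LYP-D3(BJ)/def2-SVP in the gas phase and every barrier as measured from the separated molecules. For this pair of reactions, going from the propanoyl member to the trifluoromethoxy member raises the barrier in electronic energy above the separated molecules at ωB97M-V/def2-TZVP//B3LYP-D3(BJ)/def2-SVP in the gas phase by 6.0 kcal/mol, from 17.0 kcal/mol to 23.0 kcal/mol. The geometry calculation carries its own pair of barriers: the barrier in electronic energy above the separated molecules at B3LYP-D3(BJ)/def2-SVP in the gas phase for the trifluoromethoxy member, 16.5 kcal/mol, is higher than that for the propanoyl member, 11.0 kcal/mol. As for where each step ends, the reaction energy in electronic energy between the separate, relaxed molecules of the two sides at ωB97M-V/def2-TZVP//B3LYP-D3(BJ)/def2-SVP in the gas phase for the propanoyl member, -31.4 kcal/mol, and that for the trifluoromethoxy member, -31.4 kcal/mol, are about the same.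

Now the transition states. By bond order is meant the Wiberg bond order in the IAO basis, by charge the IAO charge, at B3LYP-D3(BJ)/def2-SVP. Along the path, the transition state is early in both members. Which of the two new bonds has come further in the propanoyl member? At the transition state of the propanoyl member, N3-C9 and N2-C7 are about equally far along. With the two members set side by side, the two members are about the same in the share of its change in bond order that N3-C9 has made, the share of its change in bond order that N2-C7 has made, the charge on N3 and the charge on N2, all at the transition state.

What remains are the two carbon atoms of the alkene. At C7, the atom that carries the changed group, the charge on C7 at the transition state of the propanoyl member, -0.22 e, is more negative than that at the transition state of the trifluoromethoxy member, 0.02 e. At C9, the atom with the methyl group, the charge on C9 at the transition state of the trifluoromethoxy member, -0.10 e, is more negative than that at the transition state of the propanoyl member, -0.03 e.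

Does the charge on C9 at the transition state go along with the barrier in this pair?

In this pair the lower barrier in electronic energy above the separated molecules at ωB97M-V/def2-TZVP//B3LYP-D3(BJ)/def2-SVP in the gas phase goes with the less negative charge on C9 at the transition state.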